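Two bonds have to be made in `FC(F)[C:5]#[N+:9][S-:4].C/[CH:1]=[N:3]/C>>C[C@H:1]1[C:5](C(F)F)=[N:9][S:4][N:3]1C`: C5-C1 and S4-N3. As drawn, no bond is cut outright: C5-N9 goes from a triple to a double bond, and C1-N3 drops to a single bond. C5 bears the difluoromethyl group, C1 a methyl group and N3 another; S4 carries the formal negative charge and N9 the formal positive one. The ring of the product has five members. As drawn, from left to right, this step is a 1,3-dipolar cycloaddition of a nitrile sulfide to an imine. This way round is computed here as a rival to the other one; whether partners of these two kinds take it in an experiment is not said here. How high is the saddle point between the two ends of this step? Which kind of energy does that height belong to, and from which starting point is it counted?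

For the answers, unless something else is named, an energy here is an electronic energy at ωB97M-V/def2-TZVP on geometries from B3LYP-D3(BJ)/def2-SVP in the gas phase, and a barrier is counted from the separated molecules. The bare electronic energy comes out as a barrier of 12.6 kcal/mol in electronic energy above the separated molecules at ωB97M-V/def2-TZVP//B3LYP-D3(BJ)/def2-SVP in the gas phase. The next kind of energy carries the zero-point term, and the calculation places the saddle point at a barrier of 13.6 kcal/mol in electronic energy with zero-point energy above the separated molecules at ωB97M-V/def2-TZVP//B3LYP-D3(BJ)/def2-SVP in the gas phase. Going from electronic energy to electronic energy with zero-point energy at B3LYP-D3(BJ)/def2-SVP in the gas phase moves the barrier, counted from the separated molecules, by 1.0 kcal/mol, which counts as about the same. The enthalpy of activation is the difference in enthalpy between the transition state and the starting point of the count. The saddle point then stands at a barrier of 13.0 kcal/mol in enthalpy above the separated molecules at ωB97M-V/def2-TZVP//B3LYP-D3(BJ)/def2-SVP in the gas phase. Going from electronic energy to enthalpy at B3LYP-D3(BJ)/def2-SVP in the gas phase moves the barrier, counted from the separated molecules, by 0.4 kcal/mol, which counts as about the same. The harmonic treatment of free energy yields a barrier of 26.5 kcal/mol in free energy (harmonic, 1 atm) above the separated molecules at ωB97M-V/def2-TZVP//B3LYP-D3(BJ)/def2-SVP in the gas phase. Grimme's treatment of the low modes yields a barrier of 26.8 kcal/mol in free energy (low modes after Grimme, 1 atm) above the separated molecules at ωB97M-V/def2-TZVP//B3LYP-D3(BJ)/def2-SVP in the gas phase. The standard state is the remaining choice. In the harmonic treatment it gives a barrier of 24.6 kcal/mol in free energy (harmonic, 1 M) above the separated molecules at ωB97M-V/def2-TZVP//B3LYP-D3(BJ)/def2-SVP in the gas phase. With the low modes after Grimme it gives a barrier of 24.9 kcal/mol in free energy (low modes after Grimme, 1 M) above the separated molecules at ωB97M-V/def2-TZVP//B3LYP-D3(BJ)/def2-SVP in the gas phase.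

From where is the count taken? Each of these numbers starts from the separated molecules. The minimum at the reactant end of the path is a starting point of its own, the complex of the two partners. From this complex the count yields a barrier of 18.4 kcal/mol in electronic energy above the complex of the two partners at ωB97M-V/def2-TZVP//B3LYP-D3(BJ)/def2-SVP in the gas phase. In free energy with the low modes after Grimme, the same zero gives a barrier of 19.9 kcal/mol in free energy (low modes after Grimme, 1 M) above the complex of the two partners at ωB97M-V/def2-TZVP//B3LYP-D3(BJ)/def2-SVP in the gas phase. Counted from the complex of the two partners the barrier in electronic energy at B3LYP-D3(BJ)/def2-SVP in the gas phase is 9.0 kcal/mol higher than counted from the separated molecules. Keep basis-set superposition in mind: with a double-zeta basis, partners that sit close use each other's basis functions, so the complex and the saddle point both come out a few kcal/mol too low relative to the separated molecules.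

Where does the step lead? The step has a reaction energy in electronic energy between the minima at the two ends of the path at ωB97M-V/def2-TZVP//B3LYP-D3(BJ)/def2-SVP in the gas phase that comes to -40.3 kcal/mol. The path shows a reaction energy in electronic energy between the minima at the two ends of the path at B3LYP-D3(BJ)/def2-SVP in the gas phase that comes to -27.5 kcal/mol.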